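`[H]/N=[C:5](\C)[O:9]/[N:4]=[C:7](\C)O`

We start with what is drawn. C5 carries a methyl group and an imino group and is bonded to O9. O9 is bonded to N4, and N4 is doubly bonded to C7, which carries a methyl group and a hydroxyl group. The step on the board is `[H]/N=[C:5](\C)[O:9]/[N:4]=[C:7](\C)O>>[H]/N=[C:5](\C)[C:7](C)(O)[N:4]=[O:9]`. Reading across the arrow, C7-C5 forms and C5-O9 breaks, while O9-N4 rises to a double bond and C7-N4 drops to a single bond. C5 keeps its methyl and imino groups, C7 keeps its methyl and hydroxyl groups, and N4 with O9 becomes a nitroso group. At the transition state the reacting atoms C5, O9, N4 and C7 form a ring of four atoms.

What would one expect from the drawing alone? The forecaster reasoned that nothing in the structure would separate the bond changes into distinct intermediates, so it expected a path in one stage. The forecaster judged a four-centre shift to be geometrically awkward, and it reasoned that the hydroxyl group on C7 and the imino nitrogen on C5 would give the barrier no great relief. The forecaster judged the overall change to be uphill, so it expected a late transition state that would resemble the product. The forecaster pictured C7, doubly bonded to N4, as a good acceptor for C5, and it expected C7-C5 to change before C5-O9.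

Before we walk the path, we fix our conventions: energies are given in electronic energy at B3LYP-D3(BJ)/def2-SVP in the gas phase, unless something else is named, and a barrier is counted from the minimum at the reactant end of the path. The bond orders are of Wiberg's kind, in the IAO basis and the charges are IAO charges.

We put our fingers on C5, C7 and O9. 5% into the stretch of the path in which the bonds change, the electronic energy at B3LYP-D3(BJ)/def2-SVP in the gas phase stands at 38.0 kcal/mol above the minimum at the reactant end of the path; C7-C5 is 2.35 Å long (bond order 0.04), C5-O9 is 1.49 Å long (0.91).

Where does the transition state lie? The transition state comes at 47% of the stretch of the path in which the bonds change. On its position, the blind forecast that the transition state would be late does not hold: the two forming and breaking bonds have made 47% of their change in bond order at the transition state, on average: by that measure (under 40% early, over 60% late) it is central; where it lies on the way, in per cent of the stretch, is another measure.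

How high does the transition state stand? The calculation gives a barrier in electronic energy above the minimum at the reactant end of the path at ωB97M-V/def2-TZVP//B3LYP-D3(BJ)/def2-SVP in the gas phase that comes to 85.5 kcal/mol. Next to it stands a barrier in electronic energy above the minimum at the reactant end of the path at B3LYP-D3(BJ)/def2-SVP in the gas phase that comes to 81.2 kcal/mol. The blind forecast of 42.0 kcal/mol for the barrier in electronic energy above the minimum at the reactant end of the path at B3LYP-D3(BJ)/def2-SVP in the gas phase was 39.2 kcal/mol too low.

Do C7-C5 and C5-O9 change together or one after the other? C5-O9 is half changed at 44% of the stretch of the path in which the bonds change, and C7-C5 is half changed at 54% of that stretch. At the transition state, C7-C5 is less advanced than C5-O9. Concerning the sequence, the blind forecast that C7-C5 would change before C5-O9 along the path has the numbers leaning against it: they put C5-O9 ahead, though not by enough on every measure for a firm call. The forecast that the path would run in one stage holds: along the path the bonds change in one stage.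

Now we go back to the same atoms, C5, C7 and O9. 99% into the stretch of the path in which the bonds change, the electronic energy at B3LYP-D3(BJ)/def2-SVP in the gas phase stands at 44.1 kcal/mol above the minimum at the reactant end of the path; C7-C5 is 1.66 Å long (bond order 0.86), C5-O9 is 2.28 Å long (0.04). At 99% of that stretch the path is not yet at its end: the energy there lies 17.7 kcal/mol above the minimum at the product end of the path. The step has a reaction energy of 26.4 kcal/mol in electronic energy between the minima at the two ends of the path at B3LYP-D3(BJ)/def2-SVP in the gas phase.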